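`F/[CH:4]=[CH:1]/[CH:3]=[CH2:2].C1CC1[CH:9]=[O:6]>>F[C@@H:4]1[CH:1]=[CH:3][CH2:2][O:6][C@@H:9]1C1CC1`

As drawn, a fluorine-bearing butadiene meets an aldehyde that carries a cyclopropyl ring. Two bonds form, C4-C9 and C2-O6, and a ring of six atoms closes, holding one oxygen and one double bond between carbons.

In the computed path, where the path begins, the two partners lie side by side in one complex.

Bond by bond, the Wiberg order (IAO basis, at B3LYP-D3(BJ)/def2-SVP) at the reactant end of the path, then at the transition state, then at the product end: C4-C9 0.00, 0.44, 0.96; C2-O6 0.01, 0.40, 0.97; C1-C3 1.10, 1.44, 1.91; C4-C1 1.82, 1.36, 1.01; C3-C2 1.90, 1.45, 1.02; C9-O6 1.87, 1.41, 0.94.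

C4-C9 joins the fluorine-bearing carbon of the diene to the carbonyl carbon of the aldehyde. C4-C9 makes up 58% of the stretching of the two forming bonds in the transition state's imaginary mode (589i cm-1): the largest share.

Again reactant end, transition state, product end of the path: the labelled atoms' IAO charges, at B3LYP-D3(BJ)/def2-SVP, in e: C4 0.16, 0.13, 0.17; C1 -0.20, -0.13, -0.17; C3 -0.13, -0.18, -0.15; C2 -0.29, -0.13, -0.04; C9 0.27, 0.16, 0.09; O6 -0.40, -0.43, -0.40.

C9 is the carbonyl carbon, set between the oxygen O6 and the cyclopropyl group. For this atom the calculation finds that on the way to the transition state C9 has become more negative by 0.11 e: the largest such shift among the labelled atoms.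

C2 is the methylene end of the diene, the carbon that the drawing joins to O6 in the product. In the computed charges, among the labelled atoms C2 has become more positive by 0.16 e on the way to the transition state, more than any other.

Most of the shift in charge on the labelled atoms is done by the transition state.

C9 and C2 each stand at the end of two changing bonds. The Wiberg orders of an atom's own changing bonds, summed at the reactant end of the path, then at the transition state, then at the product end: C9 (C4-C9 and C9-O6): 1.87, 1.85, 1.90, with less than 0.10 between the three; C2 (C2-O6 and C3-C2): 1.91, 1.85, 1.99, with a value at the transition state that is neither its lowest nor its highest by as much as 0.10.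

For the endo approach of the aldehyde to the diene, the climb to the ring of six reacting atoms comes out as a barrier of 29.4 kcal/mol in electronic energy above the separated molecules at ωB97M-V/def2-TZVP//B3LYP-D3(BJ)/def2-SVP in the gas phase.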